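Start with the groups on the reacting atoms in the reaction as drawn: `C/[N+:9]([CH2-:5])=[CH:1]/C.N#CC[CH:6]=[CH2:2]>>C[N:9]1[CH2:5][CH2:2][C@@H:6](CC#N)[C@H:1]1C`. As drawn, from left to right, this step is a 1,3-dipolar cycloaddition of an azomethine ylide to an alkene. Two molecules stand on the left. The azomethine ylide has N9 at its centre, with a positive formal charge and a methyl group of its own. One end of the ylide, C5, is a methylene carbon with a negative formal charge, joined to N9 by a single bond. Its other end, C1, carries one hydrogen and a methyl group and is double-bonded to N9. In the alkene, C2 is the unsubstituted methylene end, and C6 carries one hydrogen and a cyanomethyl group. One molecule stands on the right: a saturated ring of five atoms, N9, C5, C2, C6 and C1, with no formal charges. Two bonds are new in it. C1-C6 forms between the substituted ends of the two partners, and C5-C2 forms between their methylene ends. C1-N9 drops to a single bond, and C6-C2 drops to a single bond. The methyl group on C1 and the cyanomethyl group on C6 now stand on neighbouring ring carbons, and C1 and C6 are both drawn as stereocentres. Both levels are run on one set of geometries, from B3LYP-D3(BJ)/def2-SVP; each reaction energy is taken between the separate, relaxed molecules of the two sides; the comparison is of electronic energies in the gas phase. This step's reaction energy reads -68.2 kcal/mol at B3LYP-D3(BJ)/def2-SVP and -72.7 kcal/mol at ωB97M-V/def2-TZVP; that is a shift of -4.5 kcal/mol. Within the class, over 449 counted steps, the median shift is -6.9 kcal/mol and eight of ten fall between -8.5 kcal/mol and -5.0 kcal/mol; among those counted, this step lies over that span. For a further step in this class, its reaction energy at B3LYP-D3(BJ)/def2-SVP less 6.9 kcal/mol stands for the one at ωB97M-V/def2-TZVP, give or take 1.9 kcal/mol (how far the span above reaches from its median); it is the shift's spread that the margin measures: how near either level comes to the true value is another matter. Applied to this step, the rule turns -68.2 kcal/mol into -75.1 kcal/mol (less 6.9 kcal/mol); the calculation at ωB97M-V/def2-TZVP has -72.7 kcal/mol, 2.4 kcal/mol away, outside the margin.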